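How much does the barrier of this step depend on the level of theory?

Let us begin with the drawing, well ahead of any energy. Look at the step as drawn: `[cH:9]1[cH:2][n:11][n:5][cH:6][n:10]1.COC(=O)O[CH:7]=[CH2:1]>>COC(=O)O[C@H:7]1[C@@H:6]2[N:5]=[N:11][C@@H:2]([CH:9]=[N:10]2)[CH2:1]1`. The six-membered ring on the left holds three nitrogens, N5, N10 and N11, and three carbons, C2, C6 and C9, each carbon with one hydrogen. C6 sits between N5 and N10, while C2 has N11 on one side and C9 on the other. In the alkene, C7 carries the oxygen of the methyl carbonate group, and C1 is the methylene end. C2-C1 and C6-C7 are the two bonds that form, so the methylene end goes to C2 and the oxygen-bearing carbon goes to C6. C1-C7 drops to a single bond. N11-N5 rises to a double bond, and C9-N10 rises to a double bond as well. Three bridges of two atoms each then join C2 and C6 in the product. As drawn, from left to right, this step is a Diels-Alder reaction of an azine with an alkene.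

The saddle point and the minima on both sides were optimised at B3LYP-D3(BJ)/def2-SVP, the geometry's own level. PBE0-D3(BJ)/def2-TZVP and ωB97X-D/def2-SVP enter as single points on those structures. Two questions are open now. What does each of these two levels do to the barrier, and how high is the barrier at each one?

One convention comes ahead of the numbers: unless something else is named, an energy here is an electronic energy at B3LYP-D3(BJ)/def2-SVP in the gas phase, and a barrier is counted from the separated molecules.

Take the shifts one level at a time. Set against B3LYP-D3(BJ)/def2-SVP, PBE0-D3(BJ)/def2-TZVP//B3LYP-D3(BJ)/def2-SVP moves the barrier, counted from the separated molecules, by 0.5 kcal/mol, which counts as about the same, both in electronic energy in the gas phase. Turning to the remaining level, set against B3LYP-D3(BJ)/def2-SVP, ωB97X-D/def2-SVP//B3LYP-D3(BJ)/def2-SVP raises the barrier, counted from the separated molecules, by 2.8 kcal/mol, both in electronic energy in the gas phase.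

With the shifts in hand, we can go to the barriers themselves, taking the levels in the same sequence. Level after level on the same structures (the saddle point and the minima on both sides, from B3LYP-D3(BJ)/def2-SVP), the barrier in electronic energy above the separated molecules in the gas phase reads 16.8 kcal/mol at B3LYP-D3(BJ)/def2-SVP, 16.3 kcal/mol at PBE0-D3(BJ)/def2-TZVP and 19.6 kcal/mol at ωB97X-D/def2-SVP.

One more question remains: what energy separates the two sides of the step? The step as drawn has a reaction energy between the separate, relaxed molecules of the two sides, in electronic energy at B3LYP-D3(BJ)/def2-SVP in the gas phase that comes to -14.8 kcal/mol. The first single point gives it a reaction energy between the separate, relaxed molecules of the two sides, in electronic energy at PBE0-D3(BJ)/def2-TZVP//B3LYP-D3(BJ)/def2-SVP in the gas phase that comes to -20.2 kcal/mol. The second single point gives it a reaction energy between the separate, relaxed molecules of the two sides, in electronic energy at ωB97X-D/def2-SVP//B3LYP-D3(BJ)/def2-SVP in the gas phase that comes to -19.9 kcal/mol.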